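`Cl[C:8]#[N+:3][O-:4].COC(=O)[C:5]1=[CH:9]C(=O)C=CC1=O`

Read off the drawing: chlorine on C8, a methyl ester on C5, one hydrogen on C9, and a ring carbonyl group next to each of C5 and C9: `Cl[C:8]#[N+:3][O-:4].COC(=O)[C:5]1=[CH:9]C(=O)C=CC1=O>>COC(=O)[C@:5]12C(=O)C=CC(=O)[C@H:9]1[C:8](Cl)=[N:3][O:4]2`. As drawn, from left to right, this step is a 1,3-dipolar cycloaddition of a nitrile oxide to an alkene. The nitrile oxide is a three-atom chain, C8, N3, O4, and its one substituent is the chlorine on C8. N3 carries a formal plus charge and O4 a formal minus charge. C8-N3 is drawn as a triple bond and O4-N3 as a single bond. The other partner is a quinone with a methyl ester on it: a six-membered carbon ring with two carbonyl groups and two double bonds. C9-C5 is the double bond that reacts. The second double bond lies between the two carbonyl carbons on the far side of the ring, with one hydrogen on each of its carbons, and it stands unchanged in the product. The two ends of the reacting alkene differ as drawn: C5 has the ester group and a ring carbonyl, with no hydrogen, while C9 has its hydrogen and the other ring carbonyl. The pairing is O4 with C5 and C8 with C9, so the oxygen end of the chain goes to the ester-bearing carbon. Two bonds form, C8-C9 and O4-C5. C9-C5 drops to a single bond, and C8-N3 drops from a triple to a double bond. New in the product is a ring closed through O4, N3, C8, C9 and C5, fused to the quinone ring along C9-C5, with the formal charges gone and C5 and C9 now stereocentres. Gas phase, electronic energies, barriers from the complex of the two partners; the geometries come from B3LYP-D3(BJ)/def2-SVP. Counted from the separated molecules this step's barrier at B3LYP-D3(BJ)/def2-SVP is negative, -1.5 kcal/mol: the two first bind to a complex 8.2 kcal/mol below them, and the saddle point still lies below where they started; so the barriers here count from that complex. Keep basis-set superposition in mind: with a double-zeta basis, partners that sit close use each other's basis functions, so the complex and the saddle point both come out a few kcal/mol too low relative to the separated molecules. This step's barrier reads 6.7 kcal/mol at B3LYP-D3(BJ)/def2-SVP and 10.1 kcal/mol at ωB97M-V/def2-TZVP, a move by +3.4 kcal/mol. Over 1,474 steps of the class, computed alike, that change has a median of +2.7 kcal/mol; its middle eight tenths run from +1.7 kcal/mol to +3.5 kcal/mol: this step lies inside that span. For a next step of this class computed alike: add the class's median to the barrier at B3LYP-D3(BJ)/def2-SVP and allow for 1.0 kcal/mol: in eight of ten or more of these steps the sum lay that near the barrier at ωB97M-V/def2-TZVP. On this step itself 6.7 kcal/mol with the median added gives 9.4 kcal/mol, 0.7 kcal/mol from the 10.1 kcal/mol at ωB97M-V/def2-TZVP: within that allowance; taken as it is, the barrier at B3LYP-D3(BJ)/def2-SVP misses that at ωB97M-V/def2-TZVP by 3.4 kcal/mol; this step is one of the 1,474 steps counted.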